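`FC(F)(F)[c:8]1[n:1][n:6][n:4](C2CC2)[n:7]1`

A trifluoromethyl group sits on C8 and a cyclopropyl group on N4 of the reactant `FC(F)(F)[c:8]1[n:1][n:6][n:4](C2CC2)[n:7]1`; the two products are `FC(F)(F)[C:8]#[N+:7][N-:4]C1CC1` and `[N:1]#[N:6]`. The step drawn here, read from left to right, is a loss of dinitrogen from a 2-substituted tetrazole to a nitrile imine. The ring of the reactant has five members: four nitrogen atoms and one carbon atom. Read around the ring, the atoms run C8, N1, N6, N4, N7. The cyclopropyl group is a three-membered carbon ring, bonded through one of its carbon atoms. The trifluoromethyl carbon bears three fluorine atoms, and neither C8 nor N4 bears hydrogen. Two ring bonds break: C8-N1 and N4-N6. No bond appears between atoms that were unbonded in the reactant. N1 and N6 leave as one molecule, dinitrogen, in which N1-N6 is drawn as a triple bond. The ring atoms C8, N7 and N4 make up the open chain of the nitrile imine, in which C8-N7 is drawn as a triple bond and N7-N4 as a single bond. In that chain N7 bears a formal positive charge and N4 a formal negative charge, and the molecule is neutral overall. Reaction energies are differences between the separate, relaxed molecules of the two sides; the geometries come from B3LYP-D3(BJ)/def2-SVP and stay the same at both levels; electronic energies in the gas phase are used throughout. At B3LYP-D3(BJ)/def2-SVP this step's reaction energy is 24.7 kcal/mol; at B3LYP-D3(BJ)/def2-TZVP it is 17.6 kcal/mol; that is a shift of -7.1 kcal/mol. Over 274 counted steps of this class, the median shift is -7.1 kcal/mol, with eight of ten between -7.6 kcal/mol and -6.4 kcal/mol; this step is among those counted and lies inside that span. With a further step of this class in hand, the estimate of the reaction energy at B3LYP-D3(BJ)/def2-TZVP is the value at B3LYP-D3(BJ)/def2-SVP less 7.1 kcal/mol, give or take 0.7 kcal/mol (how far that span reaches from its median); it is the shift's spread that the margin measures: how near either level comes to the true value is another matter. On this step 24.7 kcal/mol less 7.1 kcal/mol gives 17.6 kcal/mol, which is the value computed at B3LYP-D3(BJ)/def2-TZVP to the tenth.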